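Look first at what the drawing gives you. The azide `CC[N:1]=[N+:6]=[N-:4]` has three nitrogens in a row: N1 carries an ethyl group, N6 in the middle bears the formal positive charge, and N4 at the outer end bears the formal negative charge and has no group at all. The alkene `[CH2:5]=[C:8](C)CC` has two distinct ends. C5 is a bare methylene carbon with two hydrogens, while C8 carries a methyl group and an ethyl group.

So where is the fork? Each end of the alkene can go to either end of the azide, and that gives two paths. Take the substituted carbon at substituted nitrogen path first: N1-C8 forms and N4-C5 forms, as in `CC[N:1]=[N+:6]=[N-:4].CC[C:8](C)=[CH2:5]>>CC[N:1]1[N:6]=[N:4][CH2:5][C@@:8]1(C)CC`. The ring it closes, `CC[N:1]1[N:6]=[N:4][CH2:5][C@@:8]1(C)CC`, has five atoms, and the carbon with the methyl and ethyl groups is bonded directly to the nitrogen with the ethyl group. Now the substituted carbon at terminal nitrogen path: N1-C5 forms and N4-C8 forms, as in `CC[N:1]=[N+:6]=[N-:4].CC[C:8](C)=[CH2:5]>>CC[N:1]1[N:6]=[N:4][C@@:8](C)(CC)[CH2:5]1`. Its ring, `CC[N:1]1[CH2:5][C@:8](C)(CC)[N:4]=[N:6]1`, also has five atoms, but here the methylene carbon C5 is the neighbour of N1, and C8 is bonded to the bare N4. On either path C5-C8 drops to a single bond and N1-N6 drops to a single bond. Each path passes through a transition state in which the reacting atoms form a ring of five atoms.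

Which pairing would you bet on from the structures alone? The forecaster reasoned that an alkene with only alkyl groups would give electrons to the azide. The two alkyl groups on C8 should push density toward C5. The forecaster thought that the filled orbital of the alkene would then lean toward C5. The empty orbital of the azide was expected to sit mainly on N4. That match would join C5 to N4 and leave C8 for N1. The forecaster also thought that the groups on C8 would press on the ethyl group of N1; it judged that this would erode the orbital preference without removing it. The forecaster expected that the substituted carbon at substituted nitrogen path would have the lower barrier.

Energies are given in electronic energy at ωB97M-V/def2-TZVP//B3LYP-D3(BJ)/def2-SVP in the gas phase, unless something else is named, and a barrier is counted from the separated molecules. The blind forecast that the substituted carbon at substituted nitrogen path would have the lower barrier does not hold: the barrier in electronic energy above the separated molecules at ωB97M-V/def2-TZVP//B3LYP-D3(BJ)/def2-SVP in the gas phase on the substituted carbon at terminal nitrogen path, 21.5 kcal/mol, and that on the substituted carbon at substituted nitrogen path, 20.9 kcal/mol, are about the same.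

How far apart do the two paths stand? The barrier in electronic energy above the separated molecules at ωB97M-V/def2-TZVP//B3LYP-D3(BJ)/def2-SVP in the gas phase of the substituted carbon at substituted nitrogen path and that of the substituted carbon at terminal nitrogen path lie 0.6 kcal/mol apart, which counts as about the same. The substituted carbon at substituted nitrogen path and the substituted carbon at terminal nitrogen path lie too close to name a winner.

Now look inside the two transition states. By bond order is meant the Wiberg bond order in the IAO basis, by charge the IAO charge, at B3LYP-D3(BJ)/def2-SVP. In the calculation, the transition state is early in both paths. Set side by side, the two paths are about the same in the mean share of their change in bond order that the two forming bonds have made and the charge on N4, all at the transition state.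

What differs, then? Start with how evenly each path builds its pair of new bonds. In the optimised structures, the synchronicity at the transition state of the substituted carbon at terminal nitrogen path, 0.99, is larger than that at the transition state of the substituted carbon at substituted nitrogen path, 0.89.

Next, what about the nitrogen with the ethyl group? Here the charge on N1 at the transition state of the substituted carbon at terminal nitrogen path, -0.20 e, is more positive than that at the transition state of the substituted carbon at substituted nitrogen path, -0.23 e.

And the two alkene carbons? The substituted carbon at terminal nitrogen path has -0.26 e on C5 at the transition state of the substituted carbon at terminal nitrogen path and 0.02 e on C8. The substituted carbon at substituted nitrogen path has -0.31 e on C5 at the transition state of the substituted carbon at substituted nitrogen path and 0.08 e on C8.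

Now go on to the two ring products. The reaction energy in electronic energy between the separate, relaxed molecules of the two sides at ωB97M-V/def2-TZVP//B3LYP-D3(BJ)/def2-SVP in the gas phase on the substituted carbon at terminal nitrogen path, -32.0 kcal/mol, is lower than that on the substituted carbon at substituted nitrogen path, -30.8 kcal/mol.

One more pair of barriers remains for you to read. The barrier in electronic energy above the separated molecules at B3LYP-D3(BJ)/def2-SVP in the gas phase on the substituted carbon at terminal nitrogen path, 15.3 kcal/mol, and that on the substituted carbon at substituted nitrogen path, 14.3 kcal/mol, are about the same.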